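In `C[CH:8]=[N+:6]=[N-:1].CCO[C:7]#[CH:2]>>CCO[C:7]1=[CH:2][N:1]=[N:6][C@@H:8]1C`, a methyl group and a hydrogen sit on C8 of diazoethane, an ethoxy group sits through its oxygen on C7 of ethoxyacetylene, and a hydrogen sits on C2, the terminal alkyne carbon. As drawn, from left to right, this step is a 1,3-dipolar cycloaddition of a diazo compound to an alkyne. Diazoethane brings the chain C8, N6, N1, with a formal positive charge on N6 and a formal negative charge on N1. On the product side stands one neutral ring of five atoms, C7, C2, N1, N6 and C8, in which the two nitrogens are adjacent. Two bonds are new there: C8-C7 and N1-C2. No bond is gone outright. C8-N6 drops to a single bond, and C7-C2, triple in the alkyne, is a double bond in the ring. In the product C8 bears four different groups and is drawn with one defined configuration. The energies are electronic, in the gas phase; a reaction energy is the difference between the separate, relaxed molecules of the two sides; the two levels differ in how the energy is computed, not in the structures: the geometries are those of B3LYP-D3(BJ)/def2-SVP. For this step the calculation gives a reaction energy of -60.2 kcal/mol at B3LYP/def2-SVP and of -65.4 kcal/mol at B3LYP-D3(BJ)/def2-SVP: a shift of -5.2 kcal/mol. For this class (479 counted steps), the median shift is -7.3 kcal/mol, with eight of ten between -9.5 kcal/mol and -5.5 kcal/mol; among those counted, this step lies over that span. On a further step of the class, the estimate of the reaction energy at B3LYP-D3(BJ)/def2-SVP is the value at B3LYP/def2-SVP less 7.3 kcal/mol, with a margin of 2.2 kcal/mol, as far as that span reaches from the median; it is the shift's spread that the margin measures: how near either level comes to the true value is another matter. On this step: -60.2 kcal/mol less 7.3 kcal/mol gives -67.5 kcal/mol, where B3LYP-D3(BJ)/def2-SVP gives -65.4 kcal/mol, 2.1 kcal/mol away, inside the margin; a step beyond the span's end nearer the median can still lie inside the margin, which is the span's longer side.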